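`CC(=O)/[CH:5]=[N+:7](/C)[O-:9].[CH2:6]=[CH2:8]`

The bonds of this step change in a ring of five reacting atoms at the saddle point, C5, N7, O9, C8 and C6, and the step that brings them into that ring is drawn as `CC(=O)/[CH:5]=[N+:7](/C)[O-:9].[CH2:6]=[CH2:8]>>CC(=O)[C@H:5]1[N:7](C)[O:9][CH2:8][CH2:6]1`. Take the two molecules on the left one at a time. The nitrone `CC(=O)/[CH:5]=[N+:7](/C)[O-:9]` offers a chain of three reacting atoms: C5, N7 and O9. C5 is joined to N7 by a double bond, and N7 is joined to O9 by a single bond. N7 carries the formal positive charge and O9 the formal negative charge. The alkene `[CH2:6]=[CH2:8]` offers two reacting atoms, C6 and C8, joined by a double bond, and each of them is a methylene end.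

The step drawn here, read from left to right, is a 1,3-dipolar cycloaddition of a nitrone to an alkene.

Now the bookkeeping, with a pencil over the drawing. Two bonds form: C5-C6 joins one end of the nitrone to one end of the alkene, and O9-C8 joins the other end of the nitrone to the other end of the alkene. C5-N7 drops to a single bond, and C6-C8 drops to a single bond. N7-O9 is drawn as a single bond on both sides of the arrow. The formal charges on N7 and O9 are absent from the product `CC(=O)[C@H:5]1[N:7](C)[O:9][CH2:8][CH2:6]1`.

What does the step carry at these atoms? C5 bears one hydrogen and an acetyl group, whose carbonyl carbon is bonded straight to C5. That carbonyl stands next to the C5-N7 double bond on the left of the arrow, and it is drawn unchanged on the right. N7 bears a methyl group, which stays on N7 in the product. O9 is bonded to N7 and to nothing else on the left. C6 and C8 bear hydrogens alone, two on each, so the two carbons of the alkene are alike as drawn.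

On the right, the atoms have closed up into one ring, which runs from C5 through N7, O9, C8 and C6 back to C5. Every bond of that ring is drawn single. C6 is the methylene group bonded to C5, and C8 is the methylene group bonded to O9. The acetyl group hangs on the ring at C5, right beside the methyl-bearing N7. C5 now has four different neighbours, namely hydrogen, the acetyl group, N7 and C6, and the product is drawn as one of its two mirror forms.

A bond's progress is the share made of its change in Wiberg bond order from end to end of the path; the energies, electronic, in the gas phase, at B3LYP-D3(BJ)/def2-SVP, count from the complex of the two partners. This step's barrier is 13.4 kcal/mol and its reaction energy -23.9 kcal/mol. The saddle point has C5-C6 at 2.17 Å (bond order 0.39) and O9-C8 at 2.07 Å (bond order 0.38). The 415 steps of its class, computed alike, have a median of 39% for how far the two forming bonds have come at the saddle point, and eight of ten lie between 30% and 42%; here it is 40% on the mean: this step lies inside that span. Halved at the median of their reaction energies, -20.9 kcal/mol, these steps show a median of 37% at the saddle points of the more downhill half and of 41% in the other half: in this class the bonds have come less far at the saddle points of the more downhill steps; this step is of the more downhill half. Beside two other classes computed alike, from the most downhill on, each with its median reaction energy and the median of how far the bonds have come at its saddle points: a 1,3-dipolar cycloaddition of a sulfine (a thiocarbonyl oxide) to an alkyne, 405 steps: -57.5 kcal/mol, 30%; this step's class, 415 steps: -20.9 kcal/mol, 39%; a loss of dinitrogen from a 2,5-disubstituted tetrazole to a nitrile imine, 74 steps: +20.4 kcal/mol, 68%. In this step's class the bonds have come within 9 points of the class's median in eight of ten or more of the steps: so much to allow for on a next step of the class; less far the more downhill that next step is. At the more reliable ωB97M-V/def2-TZVP the median reaction energy for the 1,3-dipolar cycloaddition of a sulfine to an alkyne would be about -50 kcal/mol in place of -57.5 kcal/mol.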